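On seeing the structures, the forecaster thought of a shift of the isopropyl group from one carbon to its neighbour. The drawn reaction is `C[CH:9](C)/[C:6](=N/N)[C-:4]=[NH2+:3]>>C[CH:9](C)[C:4](=[C:6]=NN)[NH2:3]`. In the reactant `C[CH:9](C)/[C:6](=N/N)[C-:4]=[NH2+:3]`, the isopropyl carbon C9 is bonded to C6, and C4 bears a formal negative charge next to the positively charged N3. In the product `C[CH:9](C)[C:4](=[C:6]=NN)[NH2:3]`, C9 is bonded to C4, no formal charges are drawn, and C6 stands between two double bonds. Between the two pictures C9-C4 forms and C9-C6 breaks. The three carbons C9, C4 and C6 make up a ring of three atoms at the transition state.

The forecaster reasoned that a neutral product in place of a charge-separated reactant should make the step strongly exothermic. It reasoned that the amino group on C4 would further stabilise the cumulated product. The forecaster pictured a bridged arrangement with C9 shared between C4 and C6. In the forecaster's view the carbanion at C4 would pull the alkyl group over, and C6 was thought to release it willingly. The forecaster argued that a secondary carbon should tolerate partial positive character while bridging. The forecaster held that breaking a carbon-carbon single bond in such a shift would still carry a real cost, so it expected a barrier that is neither trivial nor prohibitive. Since the step should be exothermic, the forecaster concluded that the transition state would be early, that the breaking bond would be only somewhat stretched, and that the forming bond would still be long.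

Geometry comes before energy. At the saddle point the calculation gives lengths of 2.04 Å for C9-C4 and 2.00 Å for C9-C6 at the transition state. For the electronic side of the same picture, the bond orders are of Wiberg's kind, in the IAO basis and the charges are IAO charges, at B3LYP-D3(BJ)/def2-SVP on the data set's geometries. The migrating carbon is held by a C9-C4 bond order of 0.38 at the transition state and a C9-C6 bond order of 0.41. The two bonds that keep their atoms show a C4-N3 bond order of 1.29 and a C4-C6 bond order of 1.55. On how far each of the migrating carbon's bonds has come: C9-C4 has made 39% of its change in bond order, and C9-C6 has made 58% of its change in bond order. As for both at once, on average the two forming and breaking bonds stand at 48% of their change in bond order. The charges on the three ring atoms come out as C9 with a charge of -0.04 e, C4 with a charge of -0.15 e and C6 with a charge of 0.13 e.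

The energies need a convention: unless something else is named, an energy here is an electronic energy at B3LYP-D3/TZVP in the gas phase, and a barrier is counted from the reactant as the data set optimised it on its own. The energies are the RGD1 data set's own, at B3LYP-D3/TZVP; the set assigned the saddle point to this reaction with a trained classifier and reports no path followed from it at a DFT level; bond orders and charges are ours, at B3LYP-D3(BJ)/def2-SVP on the data set's geometries. For the forward direction the calculation gives a barrier of 44.4 kcal/mol in electronic energy at B3LYP-D3/TZVP in the gas phase (above the reactant as the data set optimised it on its own). The balance of the two sides is a reaction energy of -12.6 kcal/mol in electronic energy at B3LYP-D3/TZVP in the gas phase (between the molecules of the two sides, each as the data set optimised it on its own). For the back reaction the calculation gives a reverse barrier of 57.0 kcal/mol in electronic energy at B3LYP-D3/TZVP in the gas phase (above the product as the data set optimised it on its own).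

The verdicts can now be taken item by item. On the height of the saddle point, the blind forecast of 27.0 kcal/mol for the barrier in electronic energy at B3LYP-D3/TZVP in the gas phase (above the reactant as the data set optimised it on its own) came out 17.4 kcal/mol too low. On the forming bond, the blind forecast of 2.05 Å for C9-C4 at the transition state came out 0.01 Å too long, which counts as a hit. On the breaking bond, the forecast of 1.85 Å for C9-C6 came out 0.15 Å too short, which counts as a hit. On the position of the saddle point, the blind forecast that the transition state would be early does not hold: this is a central transition state.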